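`C/[C:8](C(=O)C(F)(F)F)=[S+:9]\[O-:2].FC(F)(F)[C:1]#[CH:5]`

C8 carries a methyl group and a carbonyl group that bears a trifluoromethyl group, and it stands doubly bonded to S9. S9 has a formal positive charge and holds O2, which has a formal negative charge. So one partner offers a chain of three atoms, C8, S9 and O2. In the other partner, C1 carries a trifluoromethyl group and is triply bonded to C5, which carries a hydrogen.

The step as drawn is `C/[C:8](C(=O)C(F)(F)F)=[S+:9]\[O-:2].FC(F)(F)[C:1]#[CH:5]>>C[C@@:8]1(C(=O)C(F)(F)F)[S:9][O:2][CH:5]=[C:1]1C(F)(F)F`. As drawn, from left to right, this step is a 1,3-dipolar cycloaddition of a sulfine (a thiocarbonyl oxide) to an alkyne. This sulfine has two forms, and this step starts from the one with the larger group on carbon across from the oxygen; its barrier and reaction energy count from that form alone.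

Read from the drawing, two bonds form: C8-C1 and O2-C5. They close a ring of five atoms, in which S9 stands between C8 and O2, and C5 stands between O2 and C1. C8-S9 drops to a single bond. C1-C5 is drawn triple on the left and double on the right. In the drawn product, C8 has four different neighbours: the methyl group, the carbonyl group, S9 and C1, so it is a stereocentre. The trifluoromethyl group on C1 stands next to C8 in the ring, and the hydrogen stays on C5, next to O2.

The energies and bond orders below rest on two conventions. Unless something else is named, barriers are counted from the complex of the two partners and given in electronic energy, in the gas phase, at B3LYP-D3(BJ)/def2-SVP. By bond order is meant the Wiberg bond order in the IAO basis, by charge the IAO charge.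

Where do C8 and C1, and O2 and C5, stand at a point on the rising side of the profile? In the calculation, the point at 26% of the stretch of the path in which the bonds change has an electronic energy at B3LYP-D3(BJ)/def2-SVP in the gas phase of 18.3 kcal/mol above the complex of the two partners, with 2.48 Å for C8-C1 (bond order 0.15), 2.16 Å for O2-C5 (0.21).

How high does the transition state stand? The computed climb is a 20.4 kcal/mol barrier at B3LYP-D3(BJ)/def2-SVP in the gas phase, in electronic energy, above the complex of the two partners. Recomputed on those geometries, the same climb comes out as a 28.0 kcal/mol barrier at ωB97M-V/def2-TZVP//B3LYP-D3(BJ)/def2-SVP in the gas phase, in electronic energy, above the complex of the two partners.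

Where on the path does the transition state lie? 39% of the stretch of the path in which the bonds change lies before the transition state.

How far have the bond changes come there? Judged by how far the bond changes have come at the transition state, 31% on average (under 40% early, over 60% late), the transition state is early; the per cent of the stretch says where it lies on the way, which is another measure. Along the path the bonds change in one stage.

What do C8-C1 and O2-C5 look like on the far side of the transition state? On the computed path, the point at 76% of the stretch of the path in which the bonds change has an electronic energy at B3LYP-D3(BJ)/def2-SVP in the gas phase of 9.0 kcal/mol below the complex of the two partners, with 1.97 Å for C8-C1 (bond order 0.75), 1.54 Å for O2-C5 (0.94).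

From the point at 76% of that stretch the energy has 48.7 kcal/mol yet to fall to the minimum at the product end of the path. The step as a whole has a reaction energy of -57.7 kcal/mol at B3LYP-D3(BJ)/def2-SVP in the gas phase, in electronic energy, between the minima at the two ends of the path. Oxidised sulfur needs a larger basis than def2-SVP. This step's reaction energy is better taken from ωB97M-V/def2-TZVP, which on the same geometries gives -50.7 kcal/mol.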